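The ethyl member is `CC[C@H]1[C@H](C=O)[C@@H:1]2[CH:9]=[N:6][C@@:5]1(C)[N:8]=[N:7]2>>CC[C@H]1[C@H](C=O)[CH:1]=[CH:9][N:6]=[C:5]1C.[N:7]#[N:8]`, and the trifluoromethyl member is `C[C@:5]12[C@@H](C(F)(F)F)[C@H](C=O)[C@H:1]([CH:9]=[N:6]1)[N:7]=[N:8]2>>C[C:5]1=[N:6][CH:9]=[CH:1][C@@H](C=O)[C@@H]1C(F)(F)F.[N:7]#[N:8]`. One class holds both reactions shown: taken from left to right as drawn, either one is a retro-Diels-Alder loss of dinitrogen from the bridged adduct of an azine and an alkene or allene.

The ethyl member and the trifluoromethyl member share one bicyclic frame and one set of bond changes. The left-hand side of each holds a single molecule, in which the bridgehead carbons C1 and C5 are linked by three bridges of two atoms each: the azo bridge of N7 and N8, the imine bridge of C9 and N6, and a bridge of two saturated carbons. C5 carries a methyl group, and the saturated carbon bonded to C1 carries a formyl group. The right-hand side of each holds two molecules: dinitrogen, made up of N7 and N8, and a monocycle that contains C1, C9, N6, C5 and the two saturated carbons. That ring has six atoms, one of them nitrogen.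

C5-N8 and N7-C1 break, and the right-hand side holds no bond between atoms that are unbonded on the left. C5-N6 rises to a double bond, C1-C9 rises to a double bond, and C9-N6 drops to a single bond. N8-N7 rises to a triple bond.

The one changed group stands on the saturated carbon bonded to C5: it is ethyl in the ethyl member and trifluoromethyl in the trifluoromethyl member. On each side of both reactions this group sits next to C5, which is a bridgehead bonded to N8 on the left and a ring carbon double-bonded to N6 on the right.

The four reaction energies are electronic energies, computed at B3LYP-D3(BJ)/def2-SVP; for both members the reaction energy is taken between the separate, relaxed molecules of the two sides, right-hand side less left-hand side; reactants and products keep their gas-phase structures, and the solvent model is applied to these in a single-point calculation; a difference of 1.0 kcal/mol or less is too close to call; above that, the lower reaction energy is the more negative or less positive one.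

In the gas phase the reaction energy of the ethyl member is -32.9 kcal/mol and that of the trifluoromethyl member -34.7 kcal/mol; the two differ by 1.8 kcal/mol, with the trifluoromethyl member the lower.

In a conductor-like polarizable continuum model of toluene, -31.4 kcal/mol is computed as the reaction energy of the ethyl member, -33.3 kcal/mol as that of the trifluoromethyl member: the trifluoromethyl member is lower in reaction energy by 1.9 kcal/mol.

The difference, the trifluoromethyl member's reaction energy less the ethyl member's, is what a formal exchange would cost or give: the trifluoromethyl member's reaction forwards together with the ethyl member's backwards.

On going from the gas phase to the conductor-like model of toluene the reaction energy of the ethyl member shifts by +1.5 kcal/mol, the one of the trifluoromethyl member by +1.4 kcal/mol; the difference was -1.8 kcal/mol and becomes -1.9 kcal/mol: a change of 0.1 kcal/mol.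

Within the class (416 counted pairs from 385 reactions), a pair's difference changes by a median of 0.2 kcal/mol, against 1.3 kcal/mol for a reaction energy alone, both as sizes; in eight pairs out of ten the change is 0.4 kcal/mol or less; a lower member is named in the gas phase in 191 pairs; in the conductor-like model of toluene that member stays lower in 179, gives way in none, and the call is too close in 12; the pairs counted for the class include this pair.

If a pair is a new one of this class, the difference in the conductor-like model of toluene can be put equal to the one in the gas phase, a rule that is off by 0.4 kcal/mol or less eight times out of ten; the ranking is kept in 179 of 191 ranked pairs; one reaction energy alone shifts by 1.3 kcal/mol in the median, at least double the 0.2 kcal/mol of a difference; what is measured is the change of medium, not the error of the continuum model.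

For this pair the rule is off by 0.1 kcal/mol, a miss within the 0.4 kcal/mol that covers eight pairs in ten; and the trifluoromethyl member keeps the lower reaction energy from the gas phase to the conductor-like model of toluene.

How often such an estimate holds was counted on some computed cases of the class; for further cases it may hold less often.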